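Bonds to make and break in `C[C:5]([O:8][C@H:3](c1ccc(Cl)cc1)[CH:1]=[CH2:9])=[CH2:6]>>C[C:5](=[O:8])[CH2:6][CH2:9]/[CH:1]=[CH:3]\c1ccc(Cl)cc1`: C6-C9 forms and O8-C3 breaks. Reading the left side: C5 carries a methyl group, is double-bonded to the methylene carbon C6, and holds the ether oxygen O8. O8 goes on to C3, which bears the chlorophenyl ring and the vinyl unit made of C1 and C9. On the right side, C5 is a ketone carbon, C6 and C9 are linked methylene carbons, and the alkene lies between C1 and C3, with C3 attached to the ring. So C5-O8 rises to a double bond, C3-C1 rises to a double bond, C6-C5 drops to a single bond and C1-C9 drops to a single bond. Go round the atoms: C6, C5, O8, C3, C1, C9, and back to C6. At the saddle point these six reacting atoms form a ring with a chair shape: they lie roughly as in the chair form of cyclohexane, not as in its boat form.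

The step drawn here, read from left to right, is a Claisen-type [3,3]-sigmatropic rearrangement of an allyl vinyl or allyl aryl ether, sulfide or amine.

Where the structures come from: the saddle point and the minima on both sides were optimised at B3LYP-D3(BJ)/def2-SVP in the gas phase, and every other level in these notes is a single point on those structures. Two things are open. How high is the barrier at the level of the optimisation, and what is the reaction energy? And how far do those numbers differ when the structures stay put and the level changes?

Convention for everything below: energies are given in electronic energy at B3LYP-D3(BJ)/def2-SVP in the gas phase and a barrier is counted from the reactant at its lowest located minimum, unless something else is named. Start with the level that produced the structures. The step shows a barrier that comes to 25.2 kcal/mol above the reactant at its lowest located minimum, in electronic energy at B3LYP-D3(BJ)/def2-SVP in the gas phase. For the whole step, the calculation finds a reaction energy that comes to -22.3 kcal/mol between the reactant and the product, each at its lowest located minimum, in electronic energy at B3LYP-D3(BJ)/def2-SVP in the gas phase.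

Now stay on this basis set and take the other level that uses it. That single point yields a barrier that comes to 29.1 kcal/mol above the reactant at its lowest located minimum, in electronic energy at B3LYP/def2-SVP//B3LYP-D3(BJ)/def2-SVP in the gas phase. Its figure for the whole step is a reaction energy that comes to -23.1 kcal/mol between the reactant and the product, each at its lowest located minimum, in electronic energy at B3LYP/def2-SVP//B3LYP-D3(BJ)/def2-SVP in the gas phase. Set against B3LYP-D3(BJ)/def2-SVP, B3LYP/def2-SVP//B3LYP-D3(BJ)/def2-SVP raises the barrier, counted from the reactant at its lowest located minimum, by 3.9 kcal/mol; both barriers are in electronic energy in the gas phase.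

Next come the two levels on another basis set, one functional after the other. What does the first of them make of this saddle point? Its single point yields a barrier that comes to 31.5 kcal/mol above the reactant at its lowest located minimum, in electronic energy at M06-2X/6-311+G(d,p)//B3LYP-D3(BJ)/def2-SVP in the gas phase. For the whole step there is a reaction energy that comes to -20.0 kcal/mol between the reactant and the product, each at its lowest located minimum, in electronic energy at M06-2X/6-311+G(d,p)//B3LYP-D3(BJ)/def2-SVP in the gas phase. Set against B3LYP-D3(BJ)/def2-SVP, M06-2X/6-311+G(d,p)//B3LYP-D3(BJ)/def2-SVP raises the barrier, counted from the reactant at its lowest located minimum, by 6.3 kcal/mol; both barriers are in electronic energy in the gas phase.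

And the remaining level, on the same structures? Its single point yields a barrier that comes to 30.4 kcal/mol above the reactant at its lowest located minimum, in electronic energy at ωB97X-D/6-311+G(d,p)//B3LYP-D3(BJ)/def2-SVP in the gas phase. For the whole step there is a reaction energy that comes to -23.6 kcal/mol between the reactant and the product, each at its lowest located minimum, in electronic energy at ωB97X-D/6-311+G(d,p)//B3LYP-D3(BJ)/def2-SVP in the gas phase. Set against B3LYP-D3(BJ)/def2-SVP, ωB97X-D/6-311+G(d,p)//B3LYP-D3(BJ)/def2-SVP raises the barrier, counted from the reactant at its lowest located minimum, by 5.2 kcal/mol; both barriers are in electronic energy in the gas phase.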